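Which bonds have to be made and broken in `COC[C:1]1=[CH:8][C:9](C)(C)[S:6][CH:7]=[CH:5]1>>COC/[C:1]([CH:8]=[C:9](C)C)=[CH:5]/[CH:7]=[S:6]`? As drawn, from left to right, this step is a six-electron ring opening of a 2H-thiopyran, in which the bond from sulfur to the saturated ring carbon breaks, to an open-chain thiocarbonyl compound with a cis middle double bond. Read the labels: S6-C9 is the one bond that breaks, and you will find no new link between atoms that were apart in the reactant. What does the reactant look like? It is a six-membered ring of S6, C7, C5, C1, C8 and C9, with double bonds at C1-C8 and C5-C7. S6 is bonded to C7 and C9. C9 is the saturated carbon and carries two methyl groups. C1 carries a methoxymethyl group, and C8, C5 and C7 carry one hydrogen each. What happens to the other bonds of the ring? S6-C7, C9-C8 and C1-C5 each rise to a double bond, while C8-C1 and C5-C7 each drop to a single bond. What is new in the product? It is an open chain with three double bonds, ending at S6, which now bears C7 alone, and at C9, which now bears its two methyl groups and C8. The two barriers told here count from the reactant at its lowest located minimum; in this class one molecule passes through the saddle point; all at B3LYP-D3(BJ)/def2-SVP, geometries and harmonic frequencies too, as an ideal gas at 298.15 K and 1 atm. A free energy of activation holds more than the electronic barrier: the changes in zero-point energy and thermal enthalpy, and the entropy change times minus the temperature. In electronic energy the barrier is 22.0 kcal/mol, in free energy 20.2 kcal/mol: this step's correction comes to -1.8 kcal/mol. One molecule keeps its translation and nearly all its rotation: the entropy term alone comes to -0.4 kcal/mol. 290 of this class's steps give a median correction of -1.6 kcal/mol; their middle four fifths span -2.0 kcal/mol to -1.2 kcal/mol; the step told here lies inside that range. To estimate a further step of this class, take 1.6 kcal/mol off its electronic barrier and expect to be within 0.4 kcal/mol, as for at least four in five counted steps. Here: 22.0 kcal/mol less 1.6 kcal/mol leaves 20.4 kcal/mol, against 20.2 kcal/mol computed: 0.2 kcal/mol apart, inside the margin. This step's electronic barrier is better taken from ωB97M-V/def2-TZVP, which on the same geometries gives 30.0 kcal/mol.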